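Start at the reactant end of the path, before any bond has started to change. The step as drawn, with the reacting atoms labelled: `CO[C:3]1=[C:7](C)[CH2:10][CH:4]=[CH:6][CH2:1]1>>CO[c:3]1[c:7](C)[cH:10][cH:4][cH:6][cH:1]1.[H][H]`. As drawn, from left to right, this step is a loss of dihydrogen from a cyclohexa-1,4-diene to an arene.

Reactant, then. It is one neutral molecule built on a single carbocycle. The ring has six carbons. Going round it: C3, C7, C10, C4, C6, C1, and back to C3. Two ring bonds are drawn double, C7-C3 and C6-C4, and the other four are drawn single. C10 and C1 are the two methylene carbons of the ring, each with two hydrogens. They stand across the ring from each other: C4 and C6 lie between them on one side, C7 and C3 on the other. Of the four hydrogens on these two carbons, the two that leave are here called H10 on C10 and H1 on C1.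

Now the groups. C3 carries a methoxy group through its oxygen, and C7 carries a methyl group. Each methylene carbon therefore has a substituted alkene carbon next to it: C1 stands beside the methoxy-bearing C3, and C10 beside the methyl-bearing C7. On their other side, C1 is bonded to C6 and C10 to C4, and those two carry one hydrogen each and nothing else. C10 and C1 themselves carry no group beyond their hydrogens. The two reacting carbons thus differ as drawn.

Now the change. Three bonds form or break in this step. H10-C10 breaks. C1-H1 breaks. H10-H1 forms, and that new bond is the second product, dihydrogen, `[H][H]`. No carbon-carbon bond forms or breaks, and the ring stays six-membered. The other hydrogen on C10 stays put, and so does the other one on C1. The methoxy and methyl groups stay on C3 and C7, which remain neighbours in the arene `CO[c:3]1[cH:1][cH:6][cH:4][cH:10][c:7]1C`. The ring bonds are redrawn. C10-C7, C10-C4, C3-C1 and C1-C6 are single in the reactant, and each gains double-bond character. C7-C3 and C6-C4, drawn double in the reactant, become ring bonds of the arene. In the product, C10, C4, C6 and C1 carry one hydrogen each.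

What to pin down for this step: how far H10-H1, H10-C10 and C1-H1 have each come when the path reaches its saddle point.

At B3LYP-D3(BJ)/def2-SVP in the gas phase: electronic energies, counted from the minimum at the reactant end of the path; a bond's progress is the share made of its change in Wiberg bond order between the path's two ends. 47.6 kcal/mol up to the saddle point, -5.0 kcal/mol from end to end of the path. The saddle point has H10-H1 at 1.05 Å (bond order 0.41), H10-C10 at 1.49 Å (bond order 0.47) and C1-H1 at 1.49 Å (bond order 0.47). The 113 steps of its class, computed alike, have a median of 48% for how far the three forming and breaking bonds have come at the saddle point, and eight of ten lie between 46% and 48%; here it is 47% on the mean: this step lies at the lower edge of that span, within a point of its end. Of these steps the half with a reaction energy of -2.4 kcal/mol or under has its saddle points at a median of 47%, the other half at 48%: within a point of each other: in this class the two halves do not part; this step is of the more downhill half. Beside two other classes computed alike, from the most downhill on, each with its median reaction energy and the median of how far the bonds have come at its saddle points: 42 steps of the kind a 1,3-dipolar cycloaddition of a nitrile imine to an imine: -52.4 kcal/mol, 21%; 617 steps of the kind a hetero-Diels-Alder reaction of a diene with a heterodienophile: -15.4 kcal/mol, 43%; this step's own class, 113 steps: -2.4 kcal/mol, 48%. On a next step of this step's class allow for 2 points to either side of the class's median: eight of ten or more of its steps lie within that.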